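Which bonds change in this step, and how high is its barrier?

Take the structures as drawn, and begin with the groups on and next to the reacting atoms: `O=[C:2]1[O:1][CH2:9][C@H:5]1C(F)(F)F>>O=[C:2]=[O:1].FC(F)(F)[CH:5]=[CH2:9]`. As drawn, from left to right, this step is a loss of carbon dioxide from a beta-lactone ([2+2] cycloreversion to an alkene).

Look at the reactant atom by atom. It holds a four-membered ring made of C2, O1, C9 and C5. C2 is a carbonyl carbon: it carries a double bond to an oxygen outside the ring, and its two ring neighbours are O1 and C5. O1 is the ring oxygen, and it joins C2 to C9. C9 is a methylene carbon with two hydrogens and no other group. C5 carries one hydrogen and the trifluoromethyl group, and it is the one stereocentre in the molecule. The three fluorine atoms stand on the carbon attached to C5, one atom away from the ring.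

Now go round the ring bond by bond. It has four bonds, and all of them change. C5-C2 and C9-O1 lie opposite each other, and these two bonds break. That cuts the ring into two pieces, C2 with O1 and C5 with C9. The remaining pair, C5-C9 and O1-C2, also lie opposite each other, and each rises to a double bond. C2 now bears two double bonds to oxygen, in `O=C=O`. In `[CH2:9]=[CH:5]C(F)(F)F`, C5 bears its hydrogen and the trifluoromethyl group, and C9 bears its two hydrogens.

Gas phase, electronic energies, barriers from the reactant at its lowest located minimum; the geometries come from B3LYP-D3(BJ)/def2-SVP. From B3LYP-D3(BJ)/def2-SVP to ωB97M-V/def2-TZVP this step's barrier goes from 39.9 kcal/mol to 43.2 kcal/mol: by +3.3 kcal/mol. Its class, 166 steps computed alike, has a median of +6.4 kcal/mol for that change, with eight of ten from +4.3 kcal/mol to +8.0 kcal/mol: this step lies under the lower end of that span. What to allow for on a next step of this class computed alike: 2.1 kcal/mol around the barrier at B3LYP-D3(BJ)/def2-SVP with the class's median added, as in eight of ten or more of these steps. For this step the sum did not come within the allowance: 46.3 kcal/mol, 3.1 kcal/mol from its barrier at ωB97M-V/def2-TZVP.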